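`O=[C:9]=[CH:1]F.C[Si](C)(C)CC[CH:4]=[O:6]`

Which bonds have to be made and broken among C1, C4, C9 and O6 in `O=[C:9]=[CH:1]F.C[Si](C)(C)CC[CH:4]=[O:6]>>C[Si](C)(C)CC[C@H:4]1[C@H:1](F)[C:9](=O)[O:6]1`?

As drawn, from left to right, this step is a [2+2] cycloaddition of a ketene with a carbonyl compound to a beta-lactone.

What are the two molecules on the left? `O=[C:9]=[CH:1]F` is fluoroketene: C9 is its central carbon, doubly bonded to its own oxygen and to C1, and C1 carries one fluorine and one hydrogen. `C[Si](C)(C)CC[CH:4]=[O:6]` is an aldehyde: C4 is doubly bonded to O6 and carries one hydrogen and a chain of two methylene groups that ends at a trimethylsilyl group.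

What changes between the labelled atoms? Two bonds form: C1-C4 joins the fluorine-bearing carbon to the aldehyde carbon, and C9-O6 joins the central carbon of the ketene to the aldehyde oxygen. C1-C9 drops to a single bond, and C4-O6 drops to a single bond.

What stands on the right? The product `C[Si](C)(C)CC[C@H:4]1[C@H:1](F)[C:9](=O)[O:6]1` is a single molecule with a four-membered ring, running C1, C4, O6, C9. C9 is the carbonyl carbon of that ring, and C1 and C4 are stereocentres, each drawn with a defined configuration.

Electronic energies in the gas phase are used throughout; only the level of the energy changes: the geometries are those of B3LYP-D3(BJ)/def2-SVP; a reaction energy is the difference between the separate, relaxed molecules of the two sides. From B3LYP/def2-SVP to B3LYP-D3(BJ)/def2-SVP this step's reaction energy goes from -41.7 kcal/mol to -44.6 kcal/mol, a shift of -2.9 kcal/mol. Among the 383 steps counted for this class, the shift has its median at -5.6 kcal/mol; -7.2 kcal/mol to -4.3 kcal/mol holds eight of ten; this step, one of those counted, lies over that span. With a further step of this class in hand, the reaction energy at B3LYP-D3(BJ)/def2-SVP is estimated as the one at B3LYP/def2-SVP less 5.6 kcal/mol, allowing 1.6 kcal/mol, that span's farthest reach from its median; what the margin covers is the shift's spread among the counted steps, not the error of either level. For this step the rule yields -41.7 kcal/mol less 5.6 kcal/mol, that is -47.3 kcal/mol; the calculation at B3LYP-D3(BJ)/def2-SVP has -44.6 kcal/mol; the difference, 2.7 kcal/mol, is outside the margin.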